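Look at the reactant with me: `CC(=O)[C@H:8]([CH:5]=[CH2:6])[O:4][C:2](N(C)C)=[CH2:7]`. What sits on the reacting atoms? C8 carries an acetyl group, a hydrogen, the vinyl group made of C5 and C6, and the oxygen O4. O4 is bonded on its other side to C2, and C2 bears a dimethylamino group and the terminal methylene C7. Now follow the chain with your finger: C7, C2, O4, C8, C5, C6. That is six atoms in a row, with a double bond at each end.

Now the product, `CC(=O)/[CH:8]=[CH:5]\[CH2:6][CH2:7][C:2](N(C)C)=[O:4]`. Which bonds have to change? C7-C6 forms, and O4-C8 breaks. C2-O4 rises to a double bond, so you end with a dimethylamide group. C8-C5 rises to a double bond as well, next to the acetyl group. C7-C2 drops to a single bond, and C5-C6 drops to a single bond. What does the saddle point look like? The reacting atoms form a ring of six atoms there, in a chair, with the acetyl carbonyl group s-cis to the forming C8-C5 double bond. It was located, like the minima on both sides, at B3LYP-D3(BJ)/def2-SVP in the gas phase.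

How high is the barrier of this step, and what does each of the other levels say on these same geometries? One convention before any energy: energies are given in electronic energy at B3LYP-D3(BJ)/def2-SVP in the gas phase, unless something else is named, and a barrier is counted from the reactant at its lowest located minimum. For the barrier, on the geometries optimised at B3LYP-D3(BJ)/def2-SVP, the saddle point's and those of the minima on both sides, the barrier in electronic energy above the reactant at its lowest located minimum in the gas phase comes to 19.2 kcal/mol at B3LYP-D3(BJ)/def2-SVP, 19.8 kcal/mol at B3LYP-D3(BJ)/def2-TZVP, 26.0 kcal/mol at M06-2X/6-31G(d), 22.3 kcal/mol at PBE0-D3(BJ)/def2-SVP, 26.0 kcal/mol at ωB97X-D/def2-SVP and 26.6 kcal/mol at ωB97X-D/def2-TZVP.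

And the reaction energy? The geometry's own level yields a -38.7 kcal/mol reaction energy in electronic energy between the separate, relaxed molecules of the two sides at B3LYP-D3(BJ)/def2-SVP in the gas phase. With the other basis set you get a -36.7 kcal/mol reaction energy in electronic energy between the separate, relaxed molecules of the two sides at B3LYP-D3(BJ)/def2-TZVP//B3LYP-D3(BJ)/def2-SVP in the gas phase. Then comes a -37.1 kcal/mol reaction energy in electronic energy between the separate, relaxed molecules of the two sides at M06-2X/6-31G(d)//B3LYP-D3(BJ)/def2-SVP in the gas phase. After that you find a -39.3 kcal/mol reaction energy in electronic energy between the separate, relaxed molecules of the two sides at PBE0-D3(BJ)/def2-SVP//B3LYP-D3(BJ)/def2-SVP in the gas phase. The remaining two single points return a -39.5 kcal/mol reaction energy in electronic energy between the separate, relaxed molecules of the two sides at ωB97X-D/def2-SVP//B3LYP-D3(BJ)/def2-SVP in the gas phase and a -37.6 kcal/mol reaction energy in electronic energy between the separate, relaxed molecules of the two sides at ωB97X-D/def2-TZVP//B3LYP-D3(BJ)/def2-SVP in the gas phase.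

How far does each barrier stand from that of the geometry's own level? Take the levels in the same order. Going from B3LYP-D3(BJ)/def2-SVP to B3LYP-D3(BJ)/def2-TZVP//B3LYP-D3(BJ)/def2-SVP, in electronic energy in the gas phase, moves the barrier, counted from the reactant at its lowest located minimum, by 0.6 kcal/mol, which counts as about the same. Going from B3LYP-D3(BJ)/def2-SVP to M06-2X/6-31G(d)//B3LYP-D3(BJ)/def2-SVP, in electronic energy in the gas phase, raises the barrier, counted from the reactant at its lowest located minimum, by 6.8 kcal/mol. Going from B3LYP-D3(BJ)/def2-SVP to PBE0-D3(BJ)/def2-SVP//B3LYP-D3(BJ)/def2-SVP, in electronic energy in the gas phase, raises the barrier, counted from the reactant at its lowest located minimum, by 3.1 kcal/mol. Going from B3LYP-D3(BJ)/def2-SVP to ωB97X-D/def2-SVP//B3LYP-D3(BJ)/def2-SVP, in electronic energy in the gas phase, raises the barrier, counted from the reactant at its lowest located minimum, by 6.8 kcal/mol. Going from B3LYP-D3(BJ)/def2-SVP to ωB97X-D/def2-TZVP//B3LYP-D3(BJ)/def2-SVP, in electronic energy in the gas phase, raises the barrier, counted from the reactant at its lowest located minimum, by 7.4 kcal/mol.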